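`N#Cc1ccc(-c2ccccc2[C:3]2=[CH:2][C:1](=[O:6])[C:8](=[O:5])[O:7]2)cc1`

As drawn, C3 of the reactant `N#Cc1ccc(-c2ccccc2[C:3]2=[CH:2][C:1](=[O:6])[C:8](=[O:5])[O:7]2)cc1` carries an aryl substituent, and its neighbour C2 carries a single hydrogen: `N#Cc1ccc(-c2ccccc2[C:3]2=[CH:2][C:1](=[O:6])[C:8](=[O:5])[O:7]2)cc1>>N#Cc1ccc(-c2ccccc2[C:3]([CH:2]=[C:1]=[O:6])=[O:7])cc1.[C-:8]#[O+:5]`. The step drawn here, read from left to right, is a loss of carbon monoxide from a furan-2,3-dione to an alpha-oxoketene.

The ring of the reactant has five members, four carbons and one oxygen. Going round it, C3 is joined by a double bond to C2, C2 by a single bond to the ketone carbon C1, C1 to the ester carbon C8, C8 to the ring oxygen O7, and O7 back to C3. C1 and C8 are thus adjacent carbonyl carbons: C1 bears O6 and C8 bears O5, each through a drawn double bond. The aryl substituent on C3 is a phenyl ring with a second phenyl ring at its ortho position, and that second ring has a cyano group at its para position. Both phenyl rings and the cyano group are drawn unchanged on the two sides of the arrow.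

Two bonds break, O7-C8 and C8-C1, and both are bonds to C8. C8 departs with O5 as carbon monoxide, in which C8-O5 is drawn as a triple bond, with a formal negative charge on C8 and a formal positive charge on O5. No bond forms between atoms that were previously unbonded. In the organic product `N#Cc1ccc(-c2ccccc2[C:3](=[O:7])[CH:2]=[C:1]=[O:6])cc1`, the ring is gone and C3, C2 and C1 make up an open chain. O7-C3 rises to a double bond, C2-C3 drops to a single bond, and C1-C2 rises to a double bond. C3 now bears the aryl substituent and the ketone oxygen O7, C2 bears its hydrogen, and C1 bears double bonds to C2 and O6.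

Geometries from B3LYP-D3(BJ)/def2-SVP; on them electronic energies in the gas phase, barriers from the reactant at its lowest located minimum. This step's barrier is 27.4 kcal/mol at B3LYP-D3(BJ)/def2-SVP and 24.0 kcal/mol at B3LYP-D3(BJ)/def2-TZVP: it moves by -3.4 kcal/mol. For that change the class's median is -3.4 kcal/mol over 219 steps computed alike; eight of ten lie between -4.3 kcal/mol and -2.9 kcal/mol; this step lies inside that span. In eight of ten or more of these steps the class's median, added to the barrier at B3LYP-D3(BJ)/def2-SVP, gave the barrier at B3LYP-D3(BJ)/def2-TZVP to within 0.9 kcal/mol: on a next step of the class computed alike allow for that much. On this step itself 27.4 kcal/mol with the median added gives 24.0 kcal/mol, 0.0 kcal/mol from the 24.0 kcal/mol at B3LYP-D3(BJ)/def2-TZVP: within that allowance.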